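The forecaster saw the structures, the bonds that change, the level, the medium and what was asked. It saw no number of the calculation. I start where it started, with the drawing.

The step as drawn: `[CH3:5][OH:9].Fc1cc(F)cc([C:4](C(F)F)=[O:7])c1>>[CH2:5]=[O:9].Fc1cc(F)cc([C@@H:4](C(F)F)[OH:7])c1`.

As drawn, from left to right, this step is an uncatalysed transfer of two hydrogens from an alcohol to a carbonyl group.

Partner A is `[CH3:5][OH:9]`, which bears H5, C5, H9 and O9, and partner B is `[O:7]=[C:4](c1cc(F)cc(F)c1)C(F)F`, which bears C4 and O7.

I read the atoms off. In partner A, C5 carries H5 and is joined to O9, and O9 carries H9. In partner B, C4 is double-bonded to O7. C4 also carries a difluoromethyl group and a benzene ring with two fluorines. Now I count the changes. H5-C5 and O9-H9 break. H5-C4 and H9-O7 form. C5-O9 rises to a double bond, and C4-O7 drops to a single bond. That is the whole drawn change, and I commit to it.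

Now the forecaster's reasoning, in my words. The forecaster reasoned that both transfers would have to occur in one event with no catalyst to help. The forecaster thought C4 would have to accept H5 with no metal or acid polarising the carbonyl. The forecaster thought the difluoromethyl group and the fluorinated ring would make C4 more electrophilic. That should bring the barrier down from that of a simple ketone. The forecaster judged the step to be uphill, since formaldehyde would be a poorly stabilised carbonyl. An uphill step should place the transition state on the product side. The forecaster expected a late saddle point. It expected H5-C4 to be fairly short there and O9-H9 to be stretched. The forecaster guessed a length for each of those two bonds. The forecaster guessed a barrier from the complex of the two partners as well.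

I turn to the calculation, and I take the geometry first. H5 stands between two carbons, and I begin at the receiving one. The optimised structure has H5-C4 at 1.34 Å at the transition state.

The forecast of 1.35 Å for H5-C4 is 0.01 Å longer than the calculated value and counts as a hit.

The other side of H5 comes next. The computed path has H5-C5 at 1.11 Å at the reactant end of the path and H5-C5 at 1.34 Å at the transition state.

Now H9, starting at the oxygen that gives it away. The saddle point has O9-H9 at 1.20 Å.

The forecast of 1.20 Å for O9-H9 is exactly the calculated value and counts as a hit.

At the receiving oxygen I find H9-O7 at 1.18 Å.

The geometry is settled, so I go on to the energies. What follows is electronic energy at ωB97M-V/def2-TZVP on geometries from B3LYP-D3(BJ)/def2-SVP in the gas phase wherever nothing else is named, with each barrier counted from the complex of the two partners.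

I begin with the cost of reshaping. The calculation asks 49.4 kcal/mol of electronic energy to distort partner A into its transition-state shape at B3LYP-D3(BJ)/def2-SVP in the gas phase. Partner B needs 15.2 kcal/mol of electronic energy to distort partner B into its transition-state shape at B3LYP-D3(BJ)/def2-SVP in the gas phase. The contact between them comes in as an electronic interaction energy of -43.4 kcal/mol between the two distorted partners at the transition state at B3LYP-D3(BJ)/def2-SVP in the gas phase. The 49.4 kcal/mol of electronic energy to distort partner A, the 15.2 kcal/mol of electronic energy to distort partner B and the electronic interaction energy of -43.4 kcal/mol between them add up to the barrier of 21.2 kcal/mol in electronic energy above the separated molecules at B3LYP-D3(BJ)/def2-SVP in the gas phase.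

Now the height that counts for this step. From the complex, the calculation has a 36.2 kcal/mol barrier in electronic energy above the complex of the two partners at ωB97M-V/def2-TZVP//B3LYP-D3(BJ)/def2-SVP in the gas phase.

The blind forecast of 37.0 kcal/mol for the barrier in electronic energy above the complex of the two partners at ωB97M-V/def2-TZVP//B3LYP-D3(BJ)/def2-SVP in the gas phase lies 0.8 kcal/mol over the calculated value and counts as a hit.

Next I look at the electrons. The charges are IAO charges and the bond orders are of Wiberg's kind, in the IAO basis, at B3LYP-D3(BJ)/def2-SVP.

I follow one carbon on each partner. The path carries -0.16 e on C5 at the reactant end of the path and 0.01 e on C5 at the transition state. At the carbonyl carbon I find 0.35 e on C4 at the reactant end of the path and 0.22 e on C4 at the transition state. Partner A has given up 0.24 e of charge at the transition state, and partner B has taken up 0.24 e of charge at the transition state.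

Now the bonds themselves. Around H5 the saddle point has a bond order of 0.45 for H5-C4 at the transition state and a bond order of 0.46 for H5-C5. Around H9 it has a bond order of 0.45 for H9-O7 and a bond order of 0.42 for O9-H9. The two carbon-oxygen bonds stand at a bond order of 1.35 for C5-O9 and a bond order of 1.28 for C4-O7.

One question is left. How far has each bond come? H5-C4 has covered 49% of the way to its product bond order, and H5-C5 has covered 52% of the way to its product bond order. H9-O7 has covered 53% of the way to its product bond order, and O9-H9 has covered 53% of the way to its product bond order.

At the transition state, H5-C4, H9-O7, H5-C5 and O9-H9 are about equally far along.

Along the path the bonds change in one stage.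

The four forming and breaking bonds have made 52% of their change in bond order on average at the transition state.

The blind forecast that the transition state would be late does not hold: the saddle point is central.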